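`Cl/[CH:5]=[CH:6]/[CH:1]=[CH2:4].CC(C)[CH:3]=[O:2]>>CC(C)[C@@H:3]1[C@@H:5](Cl)[CH:6]=[CH:1][CH2:4][O:2]1`

`[CH2:5]=[CH:6][CH:1]=[CH2:4].CC(C)[CH:3]=[O:2]>>CC(C)[C@H:3]1[CH2:5][CH:6]=[CH:1][CH2:4][O:2]1`

One class holds both reactions shown: taken from left to right as drawn, either one is a hetero-Diels-Alder reaction of a diene with a heterodienophile.

The chloro member carries a chlorine atom on C5 at the place where the hydrogen member carries a hydrogen atom, and this is the one difference between the two drawings. On the left-hand side of each reaction stand two molecules: an open-chain diene with the double bonds C5-C6 and C1-C4, and an aldehyde whose carbonyl carbon C3 bears an isopropyl group and is double-bonded to O2. On the right-hand side of each stands one molecule, a six-membered ring of O2, C3, C5, C6, C1 and C4. Two bonds are new on the right: C5-C3 forms and C4-O2 forms, and the ring closes. C6-C1 rises to a double bond. C5-C6 drops to a single bond, C1-C4 drops to a single bond and C3-O2 drops to a single bond. The chlorine atom of the chloro member and the hydrogen atom of the hydrogen member sit directly on C5, an atom whose bonds change, and they stay there on both sides: at the end of the diene chain on the left, and on the ring carbon bonded to C3 on the right.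

Reactants and products keep their gas-phase structures, and the solvent model is applied to these in a single-point calculation; the reaction energies compared are electronic ones, from the single level B3LYP-D3(BJ)/def2-SVP; both reaction energies are defined alike: the difference between the separate, relaxed molecules of the two sides, with the left-hand side subtracted; reaction energies are ranked with their signs, the more negative being the lower, and not ranked at 1.0 kcal/mol or less apart.

In the gas phase the reaction energy of the chloro member is -26.7 kcal/mol and that of the hydrogen member -25.9 kcal/mol; the two differ by 0.8 kcal/mol: too close to call.

The reaction energies in a conductor-like polarizable continuum model of acetonitrile are -24.1 kcal/mol (the chloro member) and -23.0 kcal/mol (the hydrogen member): a difference of 1.1 kcal/mol, and the chloro member lies lower.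

Subtracting the chloro member's reaction energy from the hydrogen member's gives the energy of a formal exchange: the hydrogen member's reaction forwards, the chloro member's backwards.

On going from the gas phase to the conductor-like model of acetonitrile the reaction energy of the chloro member shifts by +2.6 kcal/mol, the one of the hydrogen member by +2.9 kcal/mol; the difference was +0.8 kcal/mol and becomes +1.1 kcal/mol: a change of 0.3 kcal/mol.

In this class, where 479 pairs of 470 reactions are counted, signs aside, the median is 2.1 kcal/mol for a reaction energy's shift and 0.6 kcal/mol for a difference's change, and 1.3 kcal/mol bounds the change in eight pairs out of ten; ranking is possible in the gas phase for 337 pairs: in the conductor-like model of acetonitrile the ranking comes out the same in 318, opposite in 1, too close to call in 18; this pair is one of the pairs counted for the class.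

Given a further pair from this class, carry the difference in the gas phase over unchanged; eight times out of ten the difference in the conductor-like model of acetonitrile lies within 1.3 kcal/mol of that; in 318 of the 337 ranked pairs the lower member stays the same; one reaction energy alone shifts by 2.1 kcal/mol in the median, at least double the 0.6 kcal/mol of a difference; the counts compare one setting with the other and give no verdict on the continuum model.

For this pair the rule is off by 0.3 kcal/mol, a miss within the 1.3 kcal/mol that covers eight pairs in ten; no ranking can be given in the gas phase; in the conductor-like model of acetonitrile the chloro member is the lower.

How often such an estimate holds was counted on some computed cases of the class; for further cases it may hold less often.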